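What happens when the two molecules of `C[Si](C)(C)C[N:8]=[N+:6]=[N-:9].C[CH:4]=[CH2:3]>>C[Si](C)(C)C[N:8]1[N:6]=[N:9][CH2:3][C@@H:4]1C` meet, and how high is the climb?

Let us take it slowly, and start with the drawing, before any calculation. N8 carries a methylene group bonded to a trimethylsilyl group. N6 stands between N8 and N9, and N9 is the open end of the chain. C4 carries a methyl group, and C3 is the unsubstituted end of the double bond. To keep the names straight, partner A is `C[Si](C)(C)C[N:8]=[N+:6]=[N-:9]`, which bears N6, N8 and N9, and partner B is `[CH2:3]=[CH:4]C`, which bears C3 and C4.

Now ask what has to change. Two bonds form, N8-C4 and N9-C3. C4-C3 drops to a single bond. N8-N6 drops to a single bond as well. The product holds a ring of five atoms.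

As drawn, from left to right, this step is a 1,3-dipolar cycloaddition of an azide to an alkene.

What would a chemist guess from the structures alone? One would expect a moderate frontier-orbital gap on either side. The forecaster reasoned that neither partner would offer much stabilisation. It guessed a figure for the barrier from these points. The forecaster mistakenly reasoned that the larger coefficient of the dipole's occupied orbital would sit on the terminal nitrogen, whereas in an azide it sits on the substituted nitrogen, here N8. From that mistaken premise, it expected stronger overlap between the terminal atoms N9 and C3 than between the two substituted centres N8 and C4. The forecaster expected N9-C3 to be further along than N8-C4 at the transition state. It also guessed a length for each of these two bonds, with N8-C4 expected to be the longer.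

Now the transition state itself. The optimised structure has 2.16 Å for N8-C4 and 2.17 Å for N9-C3 at the transition state, and it carries a single imaginary frequency of 388i cm-1. The blind forecast of 2.35 Å for N8-C4 at the transition state came out 0.19 Å too long. The forecast of 2.15 Å for N9-C3 came out 0.02 Å too short, which counts as a hit. The path ends with N8-C4 measuring 1.47 Å at the product end of the path and N9-C3 measuring 1.48 Å.

Lengths alone leave one question open, and for it we need a definition: charges are IAO charges and bond orders are Wiberg bond orders in the IAO basis, at B3LYP-D3(BJ)/def2-SVP. How far has each forming bond come? The saddle point has a bond order of 0.31 for N8-C4 at the transition state and a bond order of 0.35 for N9-C3. Put as progress, N8-C4 has covered 32% of the way to its product bond order, and N9-C3 has covered 35% of the way to its product bond order. The blind forecast that N9-C3 would be further along than N8-C4 at the transition state does not hold: N9-C3 and N8-C4 are about equally far along at the transition state. Where does this point lie between the two ends of the path? The transition state is early, and the path runs in one stage.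

Now we can turn to energies, and one convention covers them: unless the sentence names something else, read every energy as electronic energy at ωB97M-V/def2-TZVP on geometries from B3LYP-D3(BJ)/def2-SVP in the gas phase and every barrier as measured from the separated molecules. What does it cost to bend each partner into shape? The electronic distortion energy of partner B at B3LYP-D3(BJ)/def2-SVP in the gas phase, 6.4 kcal/mol, is smaller than that of partner A, 20.3 kcal/mol. Next comes an electronic interaction energy of -13.6 kcal/mol between the two distorted partners at the transition state at B3LYP-D3(BJ)/def2-SVP in the gas phase.

So how high is the barrier? The calculation arrives at a barrier of 18.9 kcal/mol in electronic energy above the separated molecules at ωB97M-V/def2-TZVP//B3LYP-D3(BJ)/def2-SVP in the gas phase. The blind forecast of 19.8 kcal/mol for the barrier in electronic energy above the separated molecules at ωB97M-V/def2-TZVP//B3LYP-D3(BJ)/def2-SVP in the gas phase came out 0.9 kcal/mol too high, which counts as a hit. And where does the step end? It closes with a -33.6 kcal/mol reaction energy in electronic energy between the separate, relaxed molecules of the two sides at ωB97M-V/def2-TZVP//B3LYP-D3(BJ)/def2-SVP in the gas phase.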